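In `C/[N+:9]([CH2-:5])=[CH:6]/[C:4](C)=[O:1].COC(=O)O[CH:10]=[CH2:2]>>COC(=O)O[C@@H:10]1[CH2:5][N:9](C)[C@H:6]([C:4](C)=[O:1])[CH2:2]1`, two bonds have to be made, C6-C2 and C5-C10, and C2-C10 and C6-N9 each drop to a single bond. The step drawn here, read from left to right, is a 1,3-dipolar cycloaddition of an azomethine ylide to an alkene. The ylide is an open chain of three atoms, C5, N9 and C6. C5 is a methylene end with the formal negative charge. N9 carries the formal positive charge and a methyl group, and it is double-bonded to C6. C6 bears one hydrogen and an acetyl group, whose carbonyl carbon is C4 and whose oxygen is O1. The alkene is methyl vinyl carbonate: C2 is its unsubstituted methylene end, and C10 bears one hydrogen and the oxygen of the methoxycarbonyloxy group. The product `COC(=O)O[C@H:10]1[CH2:2][C@@H:6]([C:4](C)=[O:1])[N:9](C)[CH2:5]1` has a new five-membered ring, a pyrrolidine, made up of N9, C5, C10, C2 and C6. In this ring N9 is a neutral amine nitrogen, while C6, with its acetyl group, and C10, with its methoxycarbonyloxy group, are stereocentres. The two barriers are taken from the separated molecules; one level serves throughout, B3LYP-D3(BJ)/def2-SVP in the gas phase, for geometries and harmonic frequencies too; in this class two molecules meet at the saddle point. The transition state computed for this step is the exo one; the endo one lies lower in energy. No vibration is ever at rest; what all of them keep at absolute zero is the zero-point energy, and its change enters the barrier. This step's barrier: 2.0 kcal/mol in electronic energy, 3.3 kcal/mol with zero-point energy; the correction is +1.3 kcal/mol. The median of the corrections over 170 counted steps of this class is +1.5 kcal/mol; between +1.1 kcal/mol and +1.9 kcal/mol lie four of five; the step told here lies inside that range. An estimate for a further step of the class: its electronic barrier and 1.5 kcal/mol on top, give or take 0.4 kcal/mol; at least four counted steps in five bear that out. The rule's answer for this step is 3.5 kcal/mol, the calculated barrier 3.3 kcal/mol; they part by 0.2 kcal/mol: inside the margin.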